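Start with the bonds, and keep the labelled reaction `N/[N:2]=[C:8](O)\[C:4](N)=[CH:9]\N>>N[N:2]1[C@H:9](N)[C:4](N)=[C:8]1O` in view. One new bond, C9-N2, forms. Inside the chain, C4-C9 drops to a single bond, C8-C4 rises to a double bond, and C8-N2 drops to a single bond. No bond is cut outright.

What do you have at the start? The reactant `N/[CH:9]=[C:4](N)/[C:8](O)=[N:2]\N` is an open chain that runs N2, C8, C4, C9. N2 carries an amino group, C8 a hydroxyl group, C4 an amino group, and C9 an amino group and one hydrogen. The two ends of this chain, N2 and C9, have to meet. What does that give? The product `N[C:4]1=[C:8](O)[N:2](N)[C@@H:9]1N`, in which C9 has become a stereocentre. At the saddle point the reacting atoms form a ring of four atoms.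

Where do the geometries come from? The saddle point and the minima on both sides of it were optimised at B3LYP-D3(BJ)/def2-SVP, and every other level you will hear of is a single point on those structures.

Now the questions. How high is the climb from the chain to this saddle point? How much does that number move when the functional is changed on the same structures? Before any value, the convention: energies are given in electronic energy at B3LYP-D3(BJ)/def2-SVP in the gas phase, unless something else is named, and a barrier is counted from the minimum at the reactant end of the path.

Take the barriers, one level after another. According to the calculation, with the saddle point and the minima on both sides kept as optimised at B3LYP-D3(BJ)/def2-SVP, the barrier in electronic energy above the minimum at the reactant end of the path in the gas phase comes to 55.6 kcal/mol at B3LYP/def2-SVP, 56.1 kcal/mol at M06-2X/def2-TZVP and 55.2 kcal/mol at B3LYP-D3(BJ)/def2-SVP.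

Next, the reaction energies. At the geometry's own level the calculation gives a reaction energy of 31.8 kcal/mol in electronic energy between the minima at the two ends of the path at B3LYP-D3(BJ)/def2-SVP in the gas phase. The next level in line gives a reaction energy of 31.5 kcal/mol in electronic energy between the minima at the two ends of the path at B3LYP/def2-SVP//B3LYP-D3(BJ)/def2-SVP in the gas phase. For the remaining functional you get a reaction energy of 27.8 kcal/mol in electronic energy between the minima at the two ends of the path at M06-2X/def2-TZVP//B3LYP-D3(BJ)/def2-SVP in the gas phase.

Finally, set each barrier against the one at the geometry's own level. The calculation finds that going from B3LYP-D3(BJ)/def2-SVP to B3LYP/def2-SVP//B3LYP-D3(BJ)/def2-SVP, in electronic energy in the gas phase, moves the barrier, counted from the minimum at the reactant end of the path, by 0.3 kcal/mol, which counts as about the same. With the other functional, going from B3LYP-D3(BJ)/def2-SVP to M06-2X/def2-TZVP//B3LYP-D3(BJ)/def2-SVP, in electronic energy in the gas phase, moves the barrier, counted from the minimum at the reactant end of the path, by 0.8 kcal/mol, which counts as about the same.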